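Bonds to make and break in `C[CH:3]=[C:9]=O.CCC(C)=[C:1]=[O:2]>>CC/C(C)=[C:1]1/[C@@H:3](C)[C:9](=O)[O:2]1`: C3-C1 and C9-O2 are the two new ones, C3-C9 and C1-O2 each drop to a single bond, and nothing breaks outright. As drawn, from left to right, this step is a [2+2] cycloaddition of two ketenes to a 4-alkylidene beta-lactone (the diketene type).

Now the molecules, one at a time. The ketene `C[CH:3]=[C:9]=O` is methylketene. C9 is its central carbon, double-bonded to C3 on one side and to an oxygen atom on the other, and that oxygen stays off the list of changing bonds. C3 is the end carbon of this ketene and bears a methyl group and one hydrogen. The partner `CCC(C)=[C:1]=[O:2]` is ethylmethylketene, with C1 as its central carbon and O2 as its oxygen. The carbon double-bonded to C1 bears an ethyl group and a methyl group and has no hydrogen, and it takes part in neither of the new bonds.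

Each ketene contributes a different double bond to the step: methylketene its carbon-carbon double bond, C3-C9, and ethylmethylketene its carbon-oxygen double bond, C1-O2. C3 bonds to C1, the central carbon of the partner, and C9 bonds to O2.

New in the product is a four-membered ring of C1, C3, C9 and O2, with O2 as its one ring oxygen. C1 now carries the exocyclic double bond to the carbon with the ethyl and methyl groups, C9 carries the carbonyl oxygen, and C3, with its methyl group and hydrogen, is a stereocentre. The exocyclic double bond has a defined geometry as drawn.

Barriers from the separated molecules, in electronic energy, in the gas phase, on geometries optimised at B3LYP-D3(BJ)/def2-SVP. From B3LYP-D3(BJ)/def2-SVP to ωB97M-V/def2-TZVP this step's barrier goes from 17.2 kcal/mol to 20.2 kcal/mol: by +3.0 kcal/mol. Its class, 266 steps computed alike, has a median of +2.4 kcal/mol for that change, with eight of ten from +0.7 kcal/mol to +3.4 kcal/mol: this step lies inside that span. What to allow for on a next step of this class computed alike: 1.7 kcal/mol around the barrier at B3LYP-D3(BJ)/def2-SVP with the class's median added, as in eight of ten or more of these steps. This step's own sum, 19.6 kcal/mol, misses its barrier at ωB97M-V/def2-TZVP by 0.6 kcal/mol: within the allowance.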